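What the forecaster could see were the two structures and the bonds that change, while every number of the calculation stayed hidden from it. The reaction as drawn is `CC/[CH:2]=[N+:9](/C)[CH2-:6].C[C:4](CC#N)=[CH2:1]>>CC[C@H:2]1[N:9](C)[CH2:6][CH2:1][C@:4]1(C)CC#N`. As drawn, from left to right, this step is a 1,3-dipolar cycloaddition of an azomethine ylide to an alkene. Partner A is `[CH2-:6]/[N+:9](C)=[CH:2]\CC`, which bears C2, C6 and N9, and partner B is `[CH2:1]=[C:4](C)CC#N`, which bears C1 and C4.

The structures can be read as follows. In partner A, N9 carries a methyl group and a formal positive charge and is joined to C2 by a double bond. C2 bears an ethyl group, and C6 is a methylene end with a formal negative charge. In partner B, a double bond joins C4 to the methylene end C1, and C4 bears a methyl group and a cyanomethyl group. Two bonds form, C2-C4 and C6-C1. The C2-N9 bond drops to a single bond, and C4-C1 does the same. In the product, N9, C2, C4, C1 and C6 make up a five-membered ring, N9 is neutral, and C4 is a quaternary carbon.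

The forecaster reasoned that an ylide without a stabilising substituent would be a high-lying, reactive dipole. The forecaster judged that the alkene would be only weakly activated, since its cyano group would act through a mild inductive pull from one carbon away. The forecaster inferred its figure for the barrier above the complex of the two partners from this pairing of a reactive ylide with a mild alkene. The forecaster thought that C6 would be the better nucleophilic terminus and that C1 would be the more exposed and more electrophilic end. It reasoned that C6-C1 should therefore be the shorter bond at the transition state. The C2-C4 bond would join a secondary ylide carbon to a carbon that becomes quaternary, so the forecaster expected it to stay long. The forecaster concluded that the transition state would sit at a central position because bond formation would be partial and the geometry would retain much alkene and ylide character.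

The calculation takes up these points one at a time, beginning with the height of the pass. For the energies, what follows is free energy (low modes after Grimme, 1 atm) at PBE0-D3(BJ)/def2-TZVP on geometries from B3LYP-D3(BJ)/def2-SVP in the gas phase, with each barrier counted from the complex of the two partners, wherever nothing else is named. The calculation finds a barrier that comes to 7.5 kcal/mol above the complex of the two partners, in free energy (low modes after Grimme, 1 atm) at PBE0-D3(BJ)/def2-TZVP//B3LYP-D3(BJ)/def2-SVP in the gas phase. The blind forecast of 16.0 kcal/mol for the barrier in free energy (low modes after Grimme, 1 atm) above the complex of the two partners at PBE0-D3(BJ)/def2-TZVP//B3LYP-D3(BJ)/def2-SVP in the gas phase turned out 8.5 kcal/mol too high. The closing of the ring comes with a -56.2 kcal/mol reaction energy between the minima at the two ends of the path, in free energy (low modes after Grimme, 1 atm) at PBE0-D3(BJ)/def2-TZVP//B3LYP-D3(BJ)/def2-SVP in the gas phase. The path runs in one stage.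

The saddle point belongs to the exo path, and its reacting atoms form a ring of five. It has a single imaginary frequency of 305i cm-1. The optimised structure has C2-C4 measuring 2.53 Å at the transition state. The forecast of 2.45 Å for C2-C4 turned out 0.08 Å too short, which counts as a hit. The other new bond appears with C6-C1 measuring 2.41 Å. The forecast of 2.15 Å for C6-C1 turned out 0.26 Å too short. The finished ring has C2-C4 measuring 1.56 Å at the product end of the path and C6-C1 measuring 1.53 Å.

Next come the orbitals of the separate partners, with the HOMO of partner A at -4.1 eV at B3LYP-D3(BJ)/def2-SVP and the LUMO of partner B at -0.3 eV at B3LYP-D3(BJ)/def2-SVP. The gap from the HOMO of partner A to the LUMO of partner B at B3LYP-D3(BJ)/def2-SVP, 3.8 eV, is smaller than the gap from the HOMO of partner B to the LUMO of partner A at B3LYP-D3(BJ)/def2-SVP, 7.5 eV. The electrons at the saddle point can be followed as well. By bond order is meant the Wiberg bond order in the IAO basis, by charge the IAO charge, at B3LYP-D3(BJ)/def2-SVP. In the computed structure, partner A has given up 0.18 e of charge at the transition state, and partner B has taken up 0.18 e of charge at the transition state.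

The remaining question is the position of the saddle point along the path. The two new bonds stand at a C2-C4 bond order of 0.24 at the transition state and a C6-C1 bond order of 0.30. Partner A keeps a C2-N9 bond order of 1.32 and a C6-N9 bond order of 1.31, and partner B keeps a C4-C1 bond order of 1.60. C2-C4 has made 23% of its change in bond order, and C6-C1 has made 27% of its change in bond order. The two forming bonds have made 25% of their change in bond order on average. The blind forecast that the transition state would be central does not hold: the saddle point is early.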